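In `C1C[C:9](=[O+:2][O-:4])C1.Fc1ccc(C[NH2:1])cc1>>Fc1ccc(C[NH:1][C:9]2([O:2][OH:4])CCC2)cc1`, the bonds to be made are C9-N1 and O4-H1, and the bond to be broken is N1-H1. As drawn, from left to right, this step is an addition of an N-H bond across a carbonyl oxide. The left side holds two molecules. One is the carbonyl oxide of cyclobutanone, and the other is a benzylamine with a fluorine atom para to its methylene group. The ring of the carbonyl oxide has four carbon atoms. In this molecule, C9 is bonded to two ring methylene carbons and doubly to O2. O2 carries a formal positive charge, and O4, the terminal oxygen, carries a formal negative charge. In the amine, N1 carries H1, a further hydrogen and the benzylic methylene carbon. The right side holds one molecule, a hydroperoxide that is also an amine, and none of its atoms bears a formal charge. The new C9-N1 bond links the two molecules at the ring carbon. H1 passes from N1 to O4, where it caps the oxygen chain that starts at C9. C9-O2 drops to a single bond. In the product, C9 has four single bonds: to N1, to O2 and to the two ring methylene carbons. N1 there carries C9, the benzylic methylene carbon and one hydrogen. One set of geometries, optimised at B3LYP-D3(BJ)/def2-SVP, serves both levels; each reaction energy is taken between the separate, relaxed molecules of the two sides; all energies are electronic energies in the gas phase. This step's reaction energy reads -51.1 kcal/mol at B3LYP-D3(BJ)/def2-SVP and -42.2 kcal/mol at B3LYP-D3(BJ)/def2-TZVP: the reaction energy shifts by +8.9 kcal/mol. Within the class, over 41 counted steps, the same change of level shifts the reaction energy by +8.1 kcal/mol in the median, by +7.1 kcal/mol to +9.2 kcal/mol in eight of ten; among those counted, this step lies inside that span. For a further step of this class, its reaction energy at B3LYP-D3(BJ)/def2-SVP plus 8.1 kcal/mol stands for the one at B3LYP-D3(BJ)/def2-TZVP, usually to within 1.1 kcal/mol, that span's farthest reach from its median; it is the shift's spread that the margin measures: how near either level comes to the true value is another matter. This step by the rule: -51.1 kcal/mol plus 8.1 kcal/mol comes to -43.0 kcal/mol, where B3LYP-D3(BJ)/def2-TZVP gives -42.2 kcal/mol; the two values lie 0.8 kcal/mol apart, inside the margin; the rule aside, 8.9 kcal/mol separates the value at B3LYP-D3(BJ)/def2-SVP from the value at B3LYP-D3(BJ)/def2-TZVP.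

How often such an estimate holds was counted on some computed cases of the class; for further cases it may hold less often.

This step's reaction energy is better taken from ωB97M-V/def2-TZVP, which on the same geometries gives -49.5 kcal/mol.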